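`COC(=O)[c:3]1[n:8][n:9][n:1](C(C)C)[n:7]1`

The methyl ester group sits on C3 and the isopropyl group on N1, and N7 stands between these two atoms in the five-membered ring: `COC(=O)[c:3]1[n:8][n:9][n:1](C(C)C)[n:7]1>>COC(=O)[C:3]#[N+:7][N-:1]C(C)C.[N:8]#[N:9]`. N8 and N9 are bonded to each other on the opposite side of the ring. C3-N8 breaks and N1-N9 breaks, and the pair N8 and N9 departs as dinitrogen. The open chain that remains is drawn with a triple bond between C3 and N7, a positive formal charge on N7 and a negative formal charge on N1. The step drawn here, read from left to right, is a loss of dinitrogen from a 2,5-disubstituted tetrazole to a nitrile imine.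

How high is the barrier of this one saddle point? What number does each kind of energy assign to it, and what number does each level assign to the same geometries?

As the convention for what comes, the level is ωB97M-V/def2-TZVP//B3LYP-D3(BJ)/def2-SVP in the gas phase and the energies are given in electronic energy, unless something else is named; a barrier is counted from the reactant at its lowest located minimum. On that footing the calculation finds a barrier in electronic energy above the reactant at its lowest located minimum at ωB97M-V/def2-TZVP//B3LYP-D3(BJ)/def2-SVP in the gas phase that comes to 49.8 kcal/mol.

Zero-point energy is the first correction to bring in, and with it the step has a barrier in electronic energy with zero-point energy above the reactant at its lowest located minimum at ωB97M-V/def2-TZVP//B3LYP-D3(BJ)/def2-SVP in the gas phase that comes to 45.8 kcal/mol. The enthalpy of activation is the enthalpy difference between the saddle point and the reactant, which takes in the electronic energy, the zero-point energy, the thermal energy and the pressure-volume term. For this saddle point the enthalpy appears as a barrier in enthalpy above the reactant at its lowest located minimum at ωB97M-V/def2-TZVP//B3LYP-D3(BJ)/def2-SVP in the gas phase that comes to 46.7 kcal/mol. The harmonic free energy comes out as a barrier in free energy (harmonic, 1 atm) above the reactant at its lowest located minimum at ωB97M-V/def2-TZVP//B3LYP-D3(BJ)/def2-SVP in the gas phase that comes to 44.4 kcal/mol. Treating the low modes by the scheme of Grimme, the calculation arrives at a barrier in free energy (low modes after Grimme, 1 atm) above the reactant at its lowest located minimum at ωB97M-V/def2-TZVP//B3LYP-D3(BJ)/def2-SVP in the gas phase that comes to 44.8 kcal/mol. The standard state is the remaining choice, and the harmonic treatment there has a barrier in free energy (harmonic, 1 M) above the reactant at its lowest located minimum at ωB97M-V/def2-TZVP//B3LYP-D3(BJ)/def2-SVP in the gas phase that comes to 44.4 kcal/mol. The Grimme treatment at that standard state has a barrier in free energy (low modes after Grimme, 1 M) above the reactant at its lowest located minimum at ωB97M-V/def2-TZVP//B3LYP-D3(BJ)/def2-SVP in the gas phase that comes to 44.8 kcal/mol.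

What, then, does the level of theory do on fixed structures? Keeping the structures of the saddle point and of the minima on both sides as B3LYP-D3(BJ)/def2-SVP gave them, the barrier in electronic energy above the reactant at its lowest located minimum in the gas phase is 41.5 kcal/mol at B3LYP-D3(BJ)/def2-SVP, 49.5 kcal/mol at ωB97X-D/6-311+G(d,p), 53.1 kcal/mol at ωB97X-D/def2-SVP, 49.7 kcal/mol at ωB97X-D/def2-TZVP and 49.8 kcal/mol at ωB97M-V/def2-TZVP. Each of these can be set against the level that supplied the geometries. For the first comparison, in electronic energy in the gas phase, the change from B3LYP-D3(BJ)/def2-SVP to ωB97X-D/6-311+G(d,p)//B3LYP-D3(BJ)/def2-SVP raises the barrier, counted from the reactant at its lowest located minimum, by 8.0 kcal/mol. For the second, in electronic energy in the gas phase, the change from B3LYP-D3(BJ)/def2-SVP to ωB97X-D/def2-SVP//B3LYP-D3(BJ)/def2-SVP raises the barrier, counted from the reactant at its lowest located minimum, by 11.6 kcal/mol. For the third, in electronic energy in the gas phase, the change from B3LYP-D3(BJ)/def2-SVP to ωB97X-D/def2-TZVP//B3LYP-D3(BJ)/def2-SVP raises the barrier, counted from the reactant at its lowest located minimum, by 8.2 kcal/mol.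

Where does the step lead? The step has a reaction energy in electronic energy between the minima at the two ends of the path at B3LYP-D3(BJ)/def2-SVP in the gas phase that comes to 20.2 kcal/mol. It also has a reaction energy in electronic energy between the minima at the two ends of the path at ωB97M-V/def2-TZVP//B3LYP-D3(BJ)/def2-SVP in the gas phase that comes to 22.4 kcal/mol.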